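Two bonds have to be made in `CC1(C)[CH:5]=[CH:4][CH:8]=[CH:1]1.COC(=O)[CH:6]=[CH2:7]>>COC(=O)[C@H:6]1[C@H:1]2C(C)(C)[C@H:5]([CH:4]=[CH:8]2)[CH2:7]1`: C5-C7 and C1-C6. No bond is drawn as broken outright. In the drawing, C7-C6 drops to a single bond, as do C5-C4 and C8-C1, and C4-C8 rises to a double bond. C7 is the methylene end of `[CH2:7]=[CH:6]C(=O)OC`, and C6 carries the ester group. In the five-membered ring of `CC1(C)[CH:5]=[CH:4][CH:8]=[CH:1]1`, the carbon with the two methyl groups stands between C5 and C1, and in `COC(=O)[C@@H]1C[C@H]2C=C[C@@H]1C2(C)C` that carbon bridges the same two atoms. As drawn, from left to right, this step is a Diels-Alder reaction.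

At the saddle point the reacting atoms form a ring of six atoms; the arrangement is exo, and the carbonyl group on C6 is s-cis. That saddle point and the minima on both sides were optimised at B3LYP-D3(BJ)/def2-SVP in the gas phase. Every other level in this discussion is a single point on those structures. How high is the barrier at each level, what does the reaction energy come to, and how far does each barrier stand from that of the geometry's own level?

The level is B3LYP-D3(BJ)/def2-SVP in the gas phase, the energies are given in electronic energy and a barrier is counted from the separated molecules, unless something else is named. The calculation finds a 13.7 kcal/mol barrier in electronic energy above the separated molecules at B3LYP-D3(BJ)/def2-SVP in the gas phase. For the overall step there is a reaction energy that comes to -26.9 kcal/mol in electronic energy between the separate, relaxed molecules of the two sides at B3LYP-D3(BJ)/def2-SVP in the gas phase.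

The next level keeps the functional and changes the basis set. Here the step has a 13.3 kcal/mol barrier in electronic energy above the separated molecules at B3LYP-D3(BJ)/6-31G(d)//B3LYP-D3(BJ)/def2-SVP in the gas phase. Beside it stands a reaction energy that comes to -26.6 kcal/mol in electronic energy between the separate, relaxed molecules of the two sides at B3LYP-D3(BJ)/6-31G(d)//B3LYP-D3(BJ)/def2-SVP in the gas phase. From B3LYP-D3(BJ)/def2-SVP to B3LYP-D3(BJ)/6-31G(d)//B3LYP-D3(BJ)/def2-SVP the barrier, counted from the separated molecules, moves by 0.4 kcal/mol: the two values count as about the same; both barriers are in electronic energy in the gas phase.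

Another level keeps the basis set of the geometry's level and changes the functional. This single point gives a 24.4 kcal/mol barrier in electronic energy above the separated molecules at B3LYP/def2-SVP//B3LYP-D3(BJ)/def2-SVP in the gas phase. The overall step comes with a reaction energy that comes to -16.7 kcal/mol in electronic energy between the separate, relaxed molecules of the two sides at B3LYP/def2-SVP//B3LYP-D3(BJ)/def2-SVP in the gas phase. From B3LYP-D3(BJ)/def2-SVP to B3LYP/def2-SVP//B3LYP-D3(BJ)/def2-SVP the barrier, counted from the separated molecules, rises by 10.7 kcal/mol; both barriers are in electronic energy in the gas phase.

The level after that differs from the geometry's level in both functional and basis set. Its single point yields a 24.1 kcal/mol barrier in electronic energy above the separated molecules at B3LYP/6-31G(d)//B3LYP-D3(BJ)/def2-SVP in the gas phase. For the overall step it yields a reaction energy that comes to -16.3 kcal/mol in electronic energy between the separate, relaxed molecules of the two sides at B3LYP/6-31G(d)//B3LYP-D3(BJ)/def2-SVP in the gas phase. From B3LYP-D3(BJ)/def2-SVP to B3LYP/6-31G(d)//B3LYP-D3(BJ)/def2-SVP the barrier, counted from the separated molecules, rises by 10.4 kcal/mol; both barriers are in electronic energy in the gas phase.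

The remaining level also differs in both functional and basis set. On the same structures the step has a 20.3 kcal/mol barrier in electronic energy above the separated molecules at ωB97M-V/def2-TZVP//B3LYP-D3(BJ)/def2-SVP in the gas phase. Next to that barrier stands a reaction energy that comes to -29.2 kcal/mol in electronic energy between the separate, relaxed molecules of the two sides at ωB97M-V/def2-TZVP//B3LYP-D3(BJ)/def2-SVP in the gas phase. From B3LYP-D3(BJ)/def2-SVP to ωB97M-V/def2-TZVP//B3LYP-D3(BJ)/def2-SVP the barrier, counted from the separated molecules, rises by 6.6 kcal/mol; both barriers are in electronic energy in the gas phase.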